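Take a four-membered ring with one bond to lose: at the top of the climb, how far has that bond stretched, and how far have its neighbours changed? Here is the reaction as drawn: `CC(=O)O[C@H:7]1[CH2:1][C:8](c2ccccc2)=[N:2]1>>CC(=O)O/[CH:7]=[N:2]/[C:8](c1ccccc1)=[CH2:1]`. The step drawn here, read from left to right, is a four-electron ring opening of a 1-azetine.

Start with what you can read off the drawing. The reactant is a four-membered ring. Its members are C7, C1, C8 and N2, and you can walk round them in that order. C7 carries the acetoxy group through oxygen, along with one hydrogen. C1 is a methylene. C8 carries the phenyl ring and stands doubly bonded to N2.

What must happen to these bonds? Compare the two sides. C1-C7 breaks, and it is the one bond that breaks. C1-C8 rises to a double bond, N2-C7 rises to a double bond, and C8-N2 drops to a single bond. So the ring becomes an open chain of four atoms, with a methylene end on one side and the acetoxy group on the other.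

Now look at the breaking bond. The calculation takes you from C1-C7 at 1.55 Å at the reactant end of the path to C1-C7 at 2.08 Å at the transition state. To follow the bonds you need a measure: by bond order is meant the Wiberg bond order in the IAO basis, by charge the IAO charge, at B3LYP-D3(BJ)/def2-SVP. How far has the breaking bond gone? C1-C7 stands at 48% of its change in bond order at the transition state, with a bond order of 0.53 for C1-C7. Around the rest of the ring you find a bond order of 1.31 for C1-C8, a bond order of 1.32 for N2-C7 and a bond order of 1.47 for C8-N2.

Does either end of the breaking bond take up charge? At the methylene end the calculation has -0.30 e on C1 at the reactant end of the path against -0.37 e on C1 at the transition state. At the other end stand 0.20 e on C7 at the reactant end of the path and 0.21 e on C7 at the transition state.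

Where on the path does this point lie? This is a central transition state, and along the path the bonds change in one stage.

Now for the height of the climb. The level is ωB97M-V/def2-TZVP//B3LYP-D3(BJ)/def2-SVP in the gas phase and the energies are given in electronic energy, unless something else is named; a barrier is counted from the reactant at its lowest located minimum. On the geometries optimised at B3LYP-D3(BJ)/def2-SVP, the saddle point's and those of the minima on both sides, the barrier in electronic energy above the reactant at its lowest located minimum in the gas phase comes to 27.4 kcal/mol at B3LYP-D3(BJ)/def2-SVP, 28.1 kcal/mol at B3LYP-D3(BJ)/6-31G(d), 30.2 kcal/mol at M06-2X/6-311+G(d,p), 30.1 kcal/mol at PBE0-D3(BJ)/def2-SVP and 30.5 kcal/mol at ωB97M-V/def2-TZVP.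

What does a continuum medium do to that climb? Going from the gas phase to a conductor-like polarizable continuum model of acetonitrile at B3LYP-D3(BJ)/def2-SVP, in electronic energy, moves the barrier, counted from the reactant at its lowest located minimum, by 0.8 kcal/mol, which counts as about the same. Going from the gas phase to the SMD (solvation model based on density) continuum model of acetonitrile at B3LYP-D3(BJ)/def2-SVP, in electronic energy, raises the barrier, counted from the reactant at its lowest located minimum, by 1.6 kcal/mol.

And where does it all end? The step ends with a reaction energy of -2.1 kcal/mol in electronic energy between the separate, relaxed molecules of the two sides at ωB97M-V/def2-TZVP//B3LYP-D3(BJ)/def2-SVP in the gas phase.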